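`F[C@@H:7]1[CH:9]=[CH:4][CH:1]=[CH:5]1`

Fluorine and the hydrogen H7 both sit on C7, the one saturated carbon of the reactant, and C5, bonded directly to C7, bears one hydrogen of its own and a double bond to C1: `F[C@@H:7]1[CH:9]=[CH:4][CH:1]=[CH:5]1>>F[C:7]1=[CH:9][CH:4]=[CH:1][CH2:5]1`. The step drawn here, read from left to right, is a [1,5]-sigmatropic hydrogen shift. The reactant `F[CH:7]1[CH:9]=[CH:4][CH:1]=[CH:5]1` is a cyclopentadiene, a five-membered ring of carbon atoms with C7, C9, C4, C1 and C5 in ring order. Its double bonds are C9-C4 and C1-C5, joined through the single bond C4-C1. C7 links the two ends of this diene, C9 and C5, through single bonds, and carries fluorine and H7 as its two further substituents. The ring carbons C9, C4 and C1 each bear one hydrogen, and these hydrogens stay in place in the product. Counted from C7 through C9, C4 and C1, C5 is the fifth atom of the chain. C5 is also the direct ring neighbour of C7, so the five atoms of the chain are the five atoms of the ring. Both molecules are neutral and carry no formal charges, and they are isomers. One bond to hydrogen is lost and one is made: H7-C7 breaks and H7-C5 forms. The carbon skeleton stays intact, and fluorine stays on C7. Four ring bonds change their order in the same step. C7-C9 rises to a double bond and C4-C1 rises to a double bond; C9-C4 drops to a single bond and C1-C5 drops to a single bond. The product `F[C:7]1=[CH:9][CH:4]=[CH:1][CH2:5]1` is again a cyclopentadiene, now with fluorine on the doubly bonded ring carbon C7 and with a methylene group at C5, which bears the former H7 and its original hydrogen. B3LYP-D3(BJ)/def2-SVP for energies, geometries and harmonic frequencies alike, an ideal gas at 298.15 K and 1 atm; in this class one molecule passes through the saddle point, and barriers count from the reactant at its lowest located minimum. A Gibbs free energy of activation adds to the electronic barrier the changes in zero-point energy, thermal enthalpy and, times minus the temperature, entropy. A correction of -2.2 kcal/mol leads from 25.5 kcal/mol in electronic energy to 23.3 kcal/mol in free energy. 610 reactions counted for the class: a median correction of -1.9 kcal/mol, four in five between -2.9 kcal/mol and -1.1 kcal/mol; here it lies inside that range. For a further reaction of the class: its electronic barrier less 1.9 kcal/mol, margin 1.0 kcal/mol: enough in at least four of five counted reactions. Here: 25.5 kcal/mol less 1.9 kcal/mol leaves 23.6 kcal/mol, against 23.3 kcal/mol computed: 0.3 kcal/mol apart, inside the margin.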